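`CC(C)(C)O/[C:3](=[C:9](\C)[CH3:5])[CH:6]=[O:7]`

H5-C5 has to break and H5-O7 has to form, and the drawing to read them from is `CC(C)(C)O/[C:3](=[C:9](\C)[CH3:5])[CH:6]=[O:7]>>CC(C)(C)O/[C:3]([C:9](C)=[CH2:5])=[CH:6]/[OH:7]`.

As drawn, from left to right, this step is a [1,5] sigmatropic shift of hydrogen from a methyl group, cis to the carbonyl group, to the oxygen of an enone or enal, giving a dienol.

The starting material is one open-chain molecule, an enal. Its aldehyde carbon C6 carries the carbonyl oxygen O7 and is joined to C3, and C3 is double-bonded to C9. C5 is one of the two methyl carbons on C9, and H5 is one of the three hydrogens on C5. The product is also one open-chain molecule, a dienol, and it has the same atoms as the starting material. O7 is a hydroxyl oxygen in the product. The drawn double bonds change places along the chain in the same step. C5-C9 rises to a double bond, and C5 becomes a methylene end. C9-C3 drops to a single bond. C3-C6 rises to a double bond. C6-O7 drops to a single bond. The substituent on C3 is a tert-butoxy group, attached through its oxygen, and the other methyl group is the substituent on C9. In the product, O7 is drawn trans to the tert-butoxy oxygen across C3-C6.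

Both reaction energies are taken between the reactant and the product, each at its lowest located minimum, the reactant side's energy being taken off the product side's; the class is one in which one molecule becomes another; everything here is at B3LYP-D3(BJ)/def2-SVP in the gas phase, the geometries and harmonic frequencies too. This step's reaction energy is 12.6 kcal/mol in electronic energy and 13.1 kcal/mol with zero-point energy: a correction of +0.5 kcal/mol. Every vibration keeps some energy even at absolute zero, its zero-point energy; as many molecules leave as entered, and what changes is how stiff the vibrations are. Whatever the class, over 14,077 computed steps in which one molecule becomes another, the largest with 26 non-hydrogen atoms, around a median of 0.0 kcal/mol, four in five of the corrections lie from -0.9 kcal/mol to +1.8 kcal/mol; without a class to go by, the estimate is the electronic reaction energy itself, give or take 1.8 kcal/mol. Set apart as this class, 153 counted steps show a median correction of +0.8 kcal/mol, with +0.5 kcal/mol to +1.0 kcal/mol for four in five; this step's own correction lies at the lower end of that range. The finer rule puts the reaction energy with zero-point energy of a further step of the class at its electronic reaction energy plus 0.8 kcal/mol, margin 0.3 kcal/mol (how far that range reaches from its median); the two margins come from how far the corrections scatter; the error of the level itself is in neither. On this step the coarser rule adds nothing: 12.6 kcal/mol against 13.1 kcal/mol computed, 0.5 kcal/mol apart, inside the coarser rule's margin of 1.8 kcal/mol. The class's rule yields 12.6 kcal/mol plus 0.8 kcal/mol, that is 13.4 kcal/mol, and leaves 0.3 kcal/mol to the computed 13.1 kcal/mol: inside the class's margin of 0.3 kcal/mol; here the class's rule comes nearer.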